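Each carbon of the triple bond in `C[C:4]#[C:5]C`, C4 and C5, carries one methyl group. Across from them stands `c1ccc2c(c1)O[BH:8]O2`, where B8 carries H8 and two oxygens, and both oxygens are tied to one benzene ring. As drawn, the reaction is `C[C:4]#[C:5]C.c1ccc2c(c1)O[BH:8]O2>>C/[C:4](=[CH:5]\C)[B:8]1Oc2ccccc2O1`. Two bonds form, C4-B8 and C5-H8, and B8-H8 breaks. C4-C5 is drawn triple on the left and double on the right. As drawn, from left to right, this step is a hydroboration of an alkyne by a free monomeric borane, boron and hydrogen adding to one side over four centres.

The forecaster reasoned that the two oxygens on boron should push lone-pair density into its empty orbital. It thought this should leave the boron a weak Lewis acid, with a weak pull on the triple bond. The forecaster concluded that the addition should be sluggish with nothing to assist it. The forecaster reasoned that a carbon-carbon pi bond and the boron-hydrogen bond would be traded for a strong carbon-hydrogen sigma bond and a carbon-boron sigma bond. It expected some added conjugation between the new double bond and the empty boron orbital. It concluded that the step should run downhill.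

For the numbers that come next, barriers are counted from the complex of the two partners; unless something else is named they are given in electronic energy, in the gas phase, at ωB97M-V/def2-TZVP//B3LYP-D3(BJ)/def2-SVP. The calculation finds a barrier in electronic energy above the complex of the two partners at ωB97M-V/def2-TZVP//B3LYP-D3(BJ)/def2-SVP in the gas phase that comes to 33.5 kcal/mol. As for the height of the climb, the blind forecast of 25.0 kcal/mol for the barrier in electronic energy above the complex of the two partners at ωB97M-V/def2-TZVP//B3LYP-D3(BJ)/def2-SVP in the gas phase came out 8.5 kcal/mol too low.

A synthetic chemist wants to know what that figure becomes once the molecules are allowed to vibrate and warm up. Zero-point energy comes in with a barrier in electronic energy with zero-point energy above the complex of the two partners at ωB97M-V/def2-TZVP//B3LYP-D3(BJ)/def2-SVP in the gas phase that comes to 32.9 kcal/mol. Enthalpy brings a barrier in enthalpy above the complex of the two partners at ωB97M-V/def2-TZVP//B3LYP-D3(BJ)/def2-SVP in the gas phase that comes to 31.9 kcal/mol. The activation quantity that a rate is tied to is the gap between the starting complex and the saddle point, enthalpy and entropy both counted. The harmonic treatment yields a barrier in free energy (harmonic, 1 atm) above the complex of the two partners at ωB97M-V/def2-TZVP//B3LYP-D3(BJ)/def2-SVP in the gas phase that comes to 35.3 kcal/mol. Treating the low modes differently yields a barrier in free energy (low modes after Grimme, 1 atm) above the complex of the two partners at ωB97M-V/def2-TZVP//B3LYP-D3(BJ)/def2-SVP in the gas phase that comes to 34.2 kcal/mol. Changing the standard state, the harmonic route gives a barrier in free energy (harmonic, 1 M) above the complex of the two partners at ωB97M-V/def2-TZVP//B3LYP-D3(BJ)/def2-SVP in the gas phase that comes to 35.3 kcal/mol. On that same standard state, the low-mode route gives a barrier in free energy (low modes after Grimme, 1 M) above the complex of the two partners at ωB97M-V/def2-TZVP//B3LYP-D3(BJ)/def2-SVP in the gas phase that comes to 34.2 kcal/mol.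

Now keep the geometries and swap the method for the energy alone. Side by side, the barrier in electronic energy above the complex of the two partners in the gas phase, always with the saddle point and the minima on both sides as optimised at B3LYP-D3(BJ)/def2-SVP, comes to 32.5 kcal/mol at B3LYP-D3(BJ)/def2-SVP, 34.6 kcal/mol at M06-2X/6-31G(d), 34.9 kcal/mol at M06-2X/def2-TZVP and 33.5 kcal/mol at ωB97M-V/def2-TZVP. In electronic energy in the gas phase, the change from B3LYP-D3(BJ)/def2-SVP to M06-2X/6-31G(d)//B3LYP-D3(BJ)/def2-SVP raises the barrier, counted from the complex of the two partners, by 2.1 kcal/mol. Likewise, in electronic energy in the gas phase, the change from B3LYP-D3(BJ)/def2-SVP to M06-2X/def2-TZVP//B3LYP-D3(BJ)/def2-SVP raises the barrier, counted from the complex of the two partners, by 2.4 kcal/mol.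

That leaves the vinyl boron product on the far side of the saddle point. The step ends with a -41.0 kcal/mol reaction energy in electronic energy between the minima at the two ends of the path at B3LYP-D3(BJ)/def2-SVP in the gas phase. It also shows a -39.3 kcal/mol reaction energy in electronic energy between the minima at the two ends of the path at ωB97M-V/def2-TZVP//B3LYP-D3(BJ)/def2-SVP in the gas phase. The blind forecast of -35.0 kcal/mol for the reaction energy in electronic energy between the minima at the two ends of the path at ωB97M-V/def2-TZVP//B3LYP-D3(BJ)/def2-SVP in the gas phase came out 4.3 kcal/mol too high.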